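`c1ccc([N-:1][N+:2]#[CH:8])cc1.CN(C)C(=O)[C:5]#[CH:4]`

The ring to watch has five atoms: at the transition state the reacting atoms N1, N2, C8, C5 and C4 form it, three from one molecule and two from the other. Here is the step as drawn, labels and all: `c1ccc([N-:1][N+:2]#[CH:8])cc1.CN(C)C(=O)[C:5]#[CH:4]>>CN(C)C(=O)[c:5]1[cH:8][n:2][n:1](-c2ccccc2)[cH:4]1`. As drawn, from left to right, this step is a 1,3-dipolar cycloaddition of a nitrile imine to an alkyne.

Start with the left molecule. A phenyl group is bonded to N1, which carries the formal negative charge. N2 carries the formal positive charge and is joined to N1 by a single bond and to C8 by a triple bond. C8 has one hydrogen and closes the chain, so the sequence N1, N2, C8 is the three-atom part of the ring. In the right molecule, C5 and C4 are joined by a triple bond. C5 bears the carbonyl carbon of the dimethylamide group, and C4 bears one hydrogen.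

Reading across the arrow, two bonds form: C8-C5 and N1-C4. That pairing places the dimethylamide group on the ring carbon next to C8, and the phenyl group on the ring nitrogen next to C4. Around the drawn product the sequence runs N1, N2, C8, C5, C4 and back to N1. C8-N2 and C5-C4 are triple bonds on the left of the arrow and ring bonds on the right; N2-N1 is a ring bond on the right too.

Two conventions for my later self. Unless something else is named, an energy here is an electronic energy at B3LYP-D3(BJ)/def2-SVP in the gas phase, and a barrier is counted from the complex of the two partners. The bond orders are of Wiberg's kind, in the IAO basis.

Now the path, with C8-C5 and N1-C4 as the bonds to look at. At 1% of the stretch of the path in which the bonds change the electronic energy at B3LYP-D3(BJ)/def2-SVP in the gas phase is 5.3 kcal/mol above the complex of the two partners, with C8-C5 at 2.66 Å (bond order 0.06), N1-C4 at 2.56 Å (0.07).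

Where does the transition state lie? The transition state lies at 21% of the stretch of the path in which the bonds change.

How high does that saddle point stand? The climb comes out as an 8.5 kcal/mol barrier in electronic energy above the complex of the two partners at B3LYP-D3(BJ)/def2-SVP in the gas phase, and as a 10.4 kcal/mol barrier in electronic energy above the complex of the two partners at ωB97M-V/def2-TZVP//B3LYP-D3(BJ)/def2-SVP in the gas phase.

Judged by bond order, where does that saddle point fall for the two new bonds? The two forming bonds have made 16% of their change in bond order at the transition state, on average: by that measure (under 40% early, over 60% late) it is early; where it lies on the way, in per cent of the stretch, is another measure.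

The path has a single stage.

Next, C8-C5 and N1-C4 once again. At 99% of the stretch of the path in which the bonds change the electronic energy at B3LYP-D3(BJ)/def2-SVP in the gas phase is 78.7 kcal/mol below the complex of the two partners, with C8-C5 at 1.43 Å (bond order 1.24), N1-C4 at 1.44 Å (1.18).

At 99% of that stretch the path is not yet at its end: the energy there lies 25.3 kcal/mol above the minimum at the product end of the path. The calculation gives a reaction energy in electronic energy between the minima at the two ends of the path at B3LYP-D3(BJ)/def2-SVP in the gas phase that comes to -104.0 kcal/mol.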